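`[H]/N=[C:2](/N[C:3](O)=[O:4])[CH:1]=O`

Four bonds are in question in this step, C3-C2, C1-O4, C2-C1 and C3-O4, and here is the reaction that involves them: `[H]/N=[C:2](/N[C:3](O)=[O:4])[CH:1]=O>>[H]/N=[C:2]1/N[C:3]1(O)[O:4][CH:1]=O`. Sorted by what happens to the bonds, this step stands with steps that start from one molecule, from two public data sets, recomputed at one level, in which likewise a carbon-carbon bond forms, a carbon-oxygen bond forms, a carbon-carbon bond breaks and a carbon-oxygen double bond becomes a single bond. Of a structure only the changing bonds, and which of them have an atom in common, decide on membership; 10 non-hydrogen atoms is the largest member's size.

What do you have at the start? Look at C2 in the reactant, an open chain: you find a double bond to an imine nitrogen, which carries one hydrogen, a single bond to a second nitrogen, and a single bond to C1. C1 is a formyl carbon, with its hydrogen and its carbonyl oxygen. The second nitrogen also carries one hydrogen and links C2 to C3. C3 is the carbon of a carbamic acid group, with a hydroxyl group and the double bond to O4.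

What has to happen at these atoms? C2-C1 breaks and C1-O4 forms, which places the formyl group on O4. C3-C2 forms, and C3-O4 drops to a single bond. At the saddle point, you can trace C1, C2, C3 and O4 as a ring of four atoms.

And what is new in the product? You now see a three-membered ring of C2, C3 and the second nitrogen, with the imine nitrogen on C2 outside the ring. C3 bears the hydroxyl group and O4, and O4 bears C1, which makes a formate ester.

The two barriers are taken from the minimum at the reactant end of the path; one level serves throughout, B3LYP-D3(BJ)/def2-SVP in the gas phase, for geometries and harmonic frequencies too; in this class one molecule passes through the saddle point. A barrier with zero-point energy is the electronic barrier plus the change in the energy that vibrations retain at absolute zero. This step's barrier goes from 94.6 kcal/mol in electronic energy to 91.8 kcal/mol with zero-point energy: by -2.8 kcal/mol. Counted over 118 of the class's steps, the correction has a median of -2.3 kcal/mol; the middle four fifths reach from -3.8 kcal/mol to -1.5 kcal/mol; the step told here lies inside that range. To estimate a further step of this class, take 2.3 kcal/mol off its electronic barrier and expect to be within 1.5 kcal/mol, as for at least four in five counted steps. For this step the median correction gives 92.3 kcal/mol, the computed barrier 91.8 kcal/mol: a gap of 0.5 kcal/mol, inside the margin.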